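Which bonds change in `CCC(=O)[N-:8][N+:6](C)=[CH2:7].OC[C:1]#[CH:2]>>CCC(=O)[N:8]1[N:6](C)[CH2:7][CH:2]=[C:1]1CO`, and what barrier does the calculation give for this step? In the azomethine imine `CCC(=O)[N-:8][N+:6](C)=[CH2:7]`, N8 bears the negative formal charge and a propanoyl group, whose carbonyl carbon sits directly on it. N6 is bonded to N8 and bears the positive formal charge and a methyl group, and a double bond joins it to C7, an unsubstituted methylene end. The alkyne `OC[C:1]#[CH:2]` is terminal: C2 carries one hydrogen and C1 carries a hydroxymethyl group. As drawn, from left to right, this step is a 1,3-dipolar cycloaddition of an azomethine imine to an alkyne. Two bonds form: C7-C2 joins the methylene end to the terminal alkyne carbon, and N8-C1 joins the acylated nitrogen to the alkyne carbon that bears the hydroxymethyl group. C7-N6 drops to a single bond, and C2-C1 goes from a triple to a double bond. The product `CCC(=O)[N:8]1[C:1](CO)=[CH:2][CH2:7][N:6]1C` carries no formal charges, and its new five-membered ring contains both nitrogens, C7 and the two former alkyne carbons. Both barriers are electronic energies in the gas phase, counted from the separated molecules, on geometries from B3LYP-D3(BJ)/def2-SVP. From B3LYP/def2-SVP to B3LYP-D3(BJ)/def2-SVP this step's barrier goes from 11.3 kcal/mol to 3.0 kcal/mol: by -8.3 kcal/mol. Computed alike, 392 steps of its class show a median move of -8.6 kcal/mol; between -10.1 kcal/mol and -7.3 kcal/mol fall eight of ten moves: this step lies inside that span. For a next step computed alike, put the B3LYP-D3(BJ)/def2-SVP barrier at the B3LYP/def2-SVP barrier plus the class's median, allowance 1.5 kcal/mol: the sum lay that near in eight of ten or more of the steps counted. With no median added, this step's two barriers, 11.3 kcal/mol and 3.0 kcal/mol, are 8.3 kcal/mol apart; the sum with the median is 2.7 kcal/mol, 0.3 kcal/mol the distance left: within the allowance. This step is itself among the 392 steps counted.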